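Start with the drawn structures: `CO[Si](OC)(OC)[C:4](/[CH:7]=[CH:2]\[CH:1]=[CH2:6])=[O:8]>>CO[Si](OC)(OC)[C:4]1=[CH:7][CH:2]=[CH:1][CH2:6][O:8]1`. On the left, C4 is a carbonyl carbon. It holds O8 by a double bond, and its other two neighbours are the silicon of the trimethoxysilyl group and C7. The silyl group therefore sits directly on a reacting atom, with its three methoxy groups on the silicon; none of those methoxy oxygens carries a label. From C7 the carbon chain runs on: C7 is double-bonded to C2, C2 is single-bonded to C1, and C1 is double-bonded to C6, the methylene end. C7, C2 and C1 each carry one hydrogen, and C6 carries two. The double bond between C7 and C2 is drawn cis, with C4 and C1 on the same side of it.

Now count along the chain from the oxygen: O8, C4, C7, C2, C1, C6. That is six atoms in a row, joined by double, single, double, single and double bonds, with O8 and C6 as the two ends.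

The right-hand structure is a six-membered ring holding one oxygen. Its closure comes from joining the two ends: C6-O8 forms, and no bond breaks. Around the ring, C4-O8 drops to a single bond, C7-C4 rises to a double bond, C2-C7 drops to a single bond, C1-C2 rises to a double bond, and C6-C1 drops to a single bond. The three double bonds of the open chain give way to two double bonds in the ring plus the new single bond to oxygen. C6 is now a ring methylene next to O8, and C4 is a ring carbon bearing the silyl group.

How high is the saddle point between the open chain and the ring?

Energies are electronic, at B3LYP-D3(BJ)/def2-SVP; the barrier is counted from the minimum at the reactant end of the path; each number in a solvent rests on single points at the gas-phase geometries and is set against the gas phase; 0.5 kcal/mol or less counts as about the same. For this ring closure the calculation finds a barrier of 11.6 kcal/mol in the gas phase. Acetonitrile raises the barrier by 0.3 kcal/mol in the conductor-like model and lowers it by 0.3 kcal/mol in SMD: both count as about the same as in the gas phase. The silicon is bonded to C4 in both drawn structures. Toluene raises the barrier by 0.2 kcal/mol in the conductor-like model and lowers it by 0.4 kcal/mol in SMD: both count as about the same as in the gas phase. Between the two solvents in the conductor-like model the barrier differs by 0.1 kcal/mol, which counts as about the same. Charges are IAO charges. The labelled atoms are the carbons C1, C2, C4, C6 and C7 and the carbonyl oxygen O8, the chain from the methylene end to the oxygen, and the bonds that change at them are C6-O8, which forms, and C1-C2, C7-C4, C6-C1, C2-C7 and C4-O8, which change order. Signs aside, the labelled atoms bear about as much charge at the transition state as at the reactant end of the path. Take 100 steps computed alike whose labelled atoms bear about as much charge, signs aside, at the transition state: acetonitrile in the conductor-like model lowers the barrier in 48 of them, leaves it about the same in 35 and raises it in 17; this step is among the 35 with about the same barrier; in SMD acetonitrile leaves this step's barrier about the same.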